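Question: in the step `FC(F)(F)[C@@H:2]1[CH:6]=[CH:3][CH:8]=[CH:5]1>>FC(F)(F)[C:2]1=[CH:6][CH:3]=[CH:8][CH2:5]1`, which bonds change between the named atoms, and what does each reacting atom carry on either side of the arrow?

H2-C5 has to form and H2-C2 has to break. As drawn, from left to right, this step is a [1,5]-sigmatropic hydrogen shift.

The reactant is a cyclopentadiene with five carbon atoms in its ring: C2, C6, C3, C8 and C5 in that sequence, with C5 closing the ring back onto C2. Its two ring double bonds are C6-C3 and C8-C5, and the single bond C3-C8 joins them. C2 is the one saturated ring carbon. It carries the trifluoromethyl group and the hydrogen H2, and it is bonded to C6 and to C5. Each of C6, C3, C8 and C5 carries one hydrogen of its own. C2 and C5 stand at the two ends of the chain C2, C6, C3, C8, C5, and they are also ring neighbours. H2 passes from C2 to C5, and the ring keeps all five of its atoms. C2-C6 rises to a double bond, and C3-C8 rises to a double bond. C6-C3 drops to a single bond, and C8-C5 drops to a single bond. The trifluoromethyl group stays on C2, and none of its own bonds changes. What is new in the product is the pair of double bonds at C2-C6 and C3-C8, with the trifluoromethyl group now on a doubly bonded ring carbon that bears no hydrogen. C5 is the new saturated ring carbon, a methylene that bears the former H2 beside its own hydrogen.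

Both barriers count from the reactant at its lowest located minimum, at B3LYP-D3(BJ)/def2-SVP, with geometries and harmonic frequencies of that level, as an ideal gas at 298.15 K and 1 atm; in this class one molecule passes through the saddle point. Added here are the changes in zero-point energy and thermal enthalpy and the entropy term, which is minus the temperature times the change in entropy. The barrier goes from 27.1 kcal/mol in electronic energy to 24.7 kcal/mol in free energy: by -2.4 kcal/mol. 610 reactions of the class are counted: their median correction is -1.9 kcal/mol, and four of five run from -2.9 kcal/mol to -1.1 kcal/mol; here it lies inside that range. Taking 1.9 kcal/mol off the electronic barrier of each of these reactions gave the one in free energy to within 1.0 kcal/mol in at least four cases in five: the margin to keep. Here: 27.1 kcal/mol less 1.9 kcal/mol leaves 25.2 kcal/mol, against 24.7 kcal/mol computed: 0.5 kcal/mol apart, inside the margin.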